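The forecaster had the structures in front of it, the bonds that change, the level and the medium, and it had no number from the calculation. It saw no energy, no length and no bond order.

The step on the page is `C[C:7]([CH:5]=[CH2:8])=[CH2:3].c1cncc(C[CH:2]=[O:1])c1>>C[C:7]1=[CH:5][CH2:8][C@@H:2](Cc2cccnc2)[O:1][CH2:3]1`. The step drawn here, read from left to right, is a hetero-Diels-Alder reaction of a diene with a heterodienophile. Partner A is `[CH2:8]=[CH:5][C:7](=[CH2:3])C`, which bears C3, C5, C7 and C8, and partner B is `[O:1]=[CH:2]Cc1cccnc1`, which bears O1 and C2.

What does the drawing settle? C7 bears a methyl group, and C2 bears a methylene link to a pyridine ring. C8-C2 forms and C3-O1 forms, and these two new bonds close a six-membered ring with O1 in it. C5-C7 rises to a double bond. C8-C5, C7-C3 and C2-O1 each drops to a single bond.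

How hard should the step be? The forecaster judged the carbonyl of partner B a weak dienophile. It reasoned that an alkyl chain carrying a pyridine should do little to activate the carbonyl carbon. The forecaster thought the methyl group on C7 should give limited help because it stands on an internal carbon. The forecaster concluded that a thermal step with no catalyst should meet real resistance, and it guessed a figure for the barrier from these points.

Which new bond should be the shorter one? The forecaster reasoned that C2 should carry the larger coefficient of the accepting orbital of the carbonyl. It argued that C2 should be the more electrophilic end as well. The forecaster expected C8-C2 to be the shorter partial bond and C3-O1 to trail as the longer one.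

What should the transition state look like? The forecaster pictured both partial bonds at intermediate length with the diene only partly flattened. It concluded that such a structure should count as central.

The calculation follows the endo path. The saddle point has a single imaginary frequency of 569i cm-1, and the path runs in one stage.

The carbon-carbon contact comes up now. The path delivers C8-C2 at 1.54 Å at the product end of the path. The optimised saddle point has C8-C2 at 2.00 Å at the transition state. The forecast of 2.05 Å for C8-C2 turned out 0.05 Å too long, which counts as a hit.

On the oxygen side the structure ends with C3-O1 at 1.42 Å at the product end of the path. The geometry of the saddle point shows C3-O1 at 2.09 Å at the transition state. The forecast of 2.30 Å for C3-O1 turned out 0.21 Å too long.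

What does the motion across the saddle look like? C8-C2 makes up 71% of the stretching of the two forming bonds in the imaginary mode, and C3-O1 makes up 29% of the stretching of the two forming bonds in the imaginary mode.

How far have the bonds come? The bond orders are of Wiberg's kind, in the IAO basis and the charges are IAO charges, at B3LYP-D3(BJ)/def2-SVP. The saddle point carries C8-C2 with a bond order of 0.50 at the transition state and C3-O1 with a bond order of 0.33. The diene part shows C5-C7 with a bond order of 1.38, C8-C5 with a bond order of 1.40 and C7-C3 with a bond order of 1.47. The carbonyl stands with C2-O1 with a bond order of 1.43. C8-C2 stands at 50% of its change in bond order, and C3-O1 stands at 34% of its change in bond order. On average the two forming bonds stand at 42% of their change in bond order, with a synchronicity of 0.81 at the transition state. At the transition state, C8-C2 is further along than C3-O1. The blind forecast that the transition state would be central holds: this is a central transition state.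

Which orbitals face each other across the new bonds? The gap from the HOMO of partner A to the LUMO of partner B at B3LYP-D3(BJ)/def2-SVP, 5.4 eV, is smaller than the gap from the HOMO of partner B to the LUMO of partner A at B3LYP-D3(BJ)/def2-SVP, 6.2 eV. The charge count at the saddle point runs as follows in the same two partners: partner A has given up 0.23 e of charge at the transition state, and partner B has taken up 0.23 e of charge at the transition state.

Now the energies. Energies are given in electronic energy at ωB97M-V/def2-TZVP//B3LYP-D3(BJ)/def2-SVP in the gas phase and a barrier is counted from the separated molecules, unless something else is named. Reshaping the two molecules has its price, and the electronic distortion energy of partner A at B3LYP-D3(BJ)/def2-SVP in the gas phase, 27.7 kcal/mol, is larger than that of partner B, 15.6 kcal/mol. The contact between them brings an electronic interaction energy of -26.2 kcal/mol between the two distorted partners at the transition state at B3LYP-D3(BJ)/def2-SVP in the gas phase. The step as a whole comes to a -29.7 kcal/mol reaction energy at ωB97M-V/def2-TZVP//B3LYP-D3(BJ)/def2-SVP in the gas phase, in electronic energy, between the separate, relaxed molecules of the two sides.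

What does a surrounding medium do? Going from the gas phase to the SMD (solvation model based on density) continuum model of toluene at B3LYP-D3(BJ)/def2-SVP, in electronic energy, raises the barrier, counted from the separated molecules, by 1.6 kcal/mol. Going from the gas phase to the SMD (solvation model based on density) continuum model of acetonitrile at B3LYP-D3(BJ)/def2-SVP, in electronic energy, raises the barrier, counted from the separated molecules, by 2.5 kcal/mol.

How high is the climb itself? With the saddle point and the minima on both sides kept as optimised at B3LYP-D3(BJ)/def2-SVP, the barrier in electronic energy above the separated molecules in the gas phase comes to 17.2 kcal/mol at B3LYP-D3(BJ)/def2-SVP, 16.0 kcal/mol at B3LYP-D3(BJ)/6-31G(d), 19.8 kcal/mol at M06-2X/6-31G(d), 24.2 kcal/mol at M06-2X/def2-TZVP and 24.0 kcal/mol at ωB97M-V/def2-TZVP. The blind forecast of 32.0 kcal/mol for the barrier in electronic energy above the separated molecules at ωB97M-V/def2-TZVP//B3LYP-D3(BJ)/def2-SVP in the gas phase turned out 8.0 kcal/mol too high.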